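For the step `COC(=O)[N-:7][N+:9](C)=[CH2:3].C=CC[CH:5]=[CH2:4]>>C=CC[C@@H:5]1[CH2:3][N:9](C)[N:7](C(=O)OC)[CH2:4]1`, how high is the barrier, and how far does that number differ from one level of theory to another?

Two bonds have to be made, C3-C5 and N7-C4. Nothing else is made, while C3-N9 drops to a single bond and C5-C4 drops to a single bond. In the left-hand reactant, C3 is a methylene end double-bonded to N9, which bears a methyl group and the formal positive charge; N7, bonded to N9, bears the formal negative charge and the methoxycarbonyl group. In the other reactant, C5-C4 is one of two carbon-carbon double bonds: C4 is a methylene end, and C5 bears the allyl group, whose own double bond stays as drawn. C3 joins C5 and N7 joins C4, so the chain C5, C3, N9, N7, C4 closes to a five-membered ring. As drawn, from left to right, this step is a 1,3-dipolar cycloaddition of an azomethine imine to an alkene.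

The saddle point of this step has the exo shape. It and the minima on both sides were optimised at B3LYP-D3(BJ)/def2-SVP; M06-2X/6-31G(d) and PBE0-D3(BJ)/def2-TZVP are single points on those geometries. Three questions are open. What does leaving the geometry's own level do to the barrier? How high is the barrier at each level? And what reaction energy belongs to each level?

Unless something else is named, barriers are counted from the separated molecules and given in electronic energy, in the gas phase, at B3LYP-D3(BJ)/def2-SVP. The shifts come ahead of the barriers themselves, in the order in which the two single-point levels were just named. First, going from B3LYP-D3(BJ)/def2-SVP to M06-2X/6-31G(d)//B3LYP-D3(BJ)/def2-SVP, in electronic energy in the gas phase, raises the barrier, counted from the separated molecules, by 1.5 kcal/mol. Second, going from B3LYP-D3(BJ)/def2-SVP to PBE0-D3(BJ)/def2-TZVP//B3LYP-D3(BJ)/def2-SVP, in electronic energy in the gas phase, raises the barrier, counted from the separated molecules, by 2.1 kcal/mol. Setting out the barriers themselves in that same order, starting at the geometry's own level, with the saddle point and the minima on both sides kept as optimised at B3LYP-D3(BJ)/def2-SVP, the barrier in electronic energy above the separated molecules in the gas phase comes to 4.6 kcal/mol at B3LYP-D3(BJ)/def2-SVP, 6.1 kcal/mol at M06-2X/6-31G(d) and 6.7 kcal/mol at PBE0-D3(BJ)/def2-TZVP.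

The remaining question concerns the product side of the saddle point: the ring product set against the two reactants. The calculation assigns the step a reaction energy of -47.8 kcal/mol in electronic energy between the separate, relaxed molecules of the two sides at B3LYP-D3(BJ)/def2-SVP in the gas phase. Next comes a reaction energy of -53.8 kcal/mol in electronic energy between the separate, relaxed molecules of the two sides at M06-2X/6-31G(d)//B3LYP-D3(BJ)/def2-SVP in the gas phase. Third comes a reaction energy of -48.4 kcal/mol in electronic energy between the separate, relaxed molecules of the two sides at PBE0-D3(BJ)/def2-TZVP//B3LYP-D3(BJ)/def2-SVP in the gas phase.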